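A: Take `CC1=C(Cl)C(=O)C(=O)N1C`, with labels `C[C:7]1=[C:5](Cl)[C:3](=O)[C:2](=[O:6])[N:9]1C`. It is a five-membered ring of N9, C2, C3, C5 and C7. N9 carries a methyl group, C7 carries a methyl group and C5 carries a chlorine. C2 and C3 are neighbouring carbonyl carbons, with O6 on C2.

B: And the step itself?

A: `C[C:7]1=[C:5](Cl)[C:3](=O)[C:2](=[O:6])[N:9]1C>>C/[C:7]([C:5](Cl)=[C:3]=O)=[N:9]\C.[C-:2]#[O+:6]`. Two bonds break, N9-C2 and C2-C3. C2 leaves with O6 as `[C-]#[O+]`, carbon monoxide, and C2-O6 rises to a triple bond. The open chain that remains is `C/[N:9]=[C:7](\C)[C:5](Cl)=[C:3]=O`: N9-C7 rises to a double bond, C3-C5 rises to a double bond, and C5-C7 drops to a single bond.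

B: Where was the geometry found?

A: The saddle point and the minima on both sides were optimised at B3LYP-D3(BJ)/def2-SVP, in the gas phase. Every other level here is a single point on those geometries.

B: How high is the barrier, and how far does its number differ from level to level?

A: Barriers are counted from the reactant at its lowest located minimum; unless something else is named they are given in electronic energy, in the gas phase, at B3LYP-D3(BJ)/def2-SVP. Take the shifts in turn. In the calculation, going from B3LYP-D3(BJ)/def2-SVP to B3LYP-D3(BJ)/def2-TZVP//B3LYP-D3(BJ)/def2-SVP, in electronic energy in the gas phase, lowers the barrier, counted from the reactant at its lowest located minimum, by 4.8 kcal/mol.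

B: What does PBE0-D3(BJ)/def2-SVP do?

A: As computed, going from B3LYP-D3(BJ)/def2-SVP to PBE0-D3(BJ)/def2-SVP//B3LYP-D3(BJ)/def2-SVP, in electronic energy in the gas phase, raises the barrier, counted from the reactant at its lowest located minimum, by 8.7 kcal/mol.

B: And the two levels with M-series names, starting at M06-2X/6-31G(d)?

A: For this pair, the calculation says that going from B3LYP-D3(BJ)/def2-SVP to M06-2X/6-31G(d)//B3LYP-D3(BJ)/def2-SVP, in electronic energy in the gas phase, moves the barrier, counted from the reactant at its lowest located minimum, by 0.2 kcal/mol, which counts as about the same. Next, going from B3LYP-D3(BJ)/def2-SVP to M06-2X/6-311+G(d,p)//B3LYP-D3(BJ)/def2-SVP, in electronic energy in the gas phase, lowers the barrier, counted from the reactant at its lowest located minimum, by 2.7 kcal/mol.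

B: The remaining level?

A: On those geometries, going from B3LYP-D3(BJ)/def2-SVP to ωB97X-D/6-311+G(d,p)//B3LYP-D3(BJ)/def2-SVP, in electronic energy in the gas phase, raises the barrier, counted from the reactant at its lowest located minimum, by 1.4 kcal/mol.

B: Now the barriers themselves, in the same order. What does the step face at the geometry's own level?

A: The calculation gives the step a barrier in electronic energy above the reactant at its lowest located minimum at B3LYP-D3(BJ)/def2-SVP in the gas phase that comes to 51.1 kcal/mol. Next in line, the step has a barrier in electronic energy above the reactant at its lowest located minimum at B3LYP-D3(BJ)/def2-TZVP//B3LYP-D3(BJ)/def2-SVP in the gas phase that comes to 46.3 kcal/mol.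

B: Then the third level?

A: The step there meets a barrier in electronic energy above the reactant at its lowest located minimum at PBE0-D3(BJ)/def2-SVP//B3LYP-D3(BJ)/def2-SVP in the gas phase that comes to 59.8 kcal/mol.

B: And the pair?

A: One computed value is a barrier in electronic energy above the reactant at its lowest located minimum at M06-2X/6-31G(d)//B3LYP-D3(BJ)/def2-SVP in the gas phase that comes to 50.9 kcal/mol. Its partner is a barrier in electronic energy above the reactant at its lowest located minimum at M06-2X/6-311+G(d,p)//B3LYP-D3(BJ)/def2-SVP in the gas phase that comes to 48.4 kcal/mol.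

B: The remaining one?

A: On the same geometries, the step has a barrier in electronic energy above the reactant at its lowest located minimum at ωB97X-D/6-311+G(d,p)//B3LYP-D3(BJ)/def2-SVP in the gas phase that comes to 52.5 kcal/mol.

B: What separates `CC1=C(Cl)C(=O)C(=O)N1C` from `C/N=C(\C)C(Cl)=C=O` and `[C-]#[O+]`, once the products have parted?

A: The calculation gives a reaction energy in electronic energy between the separate, relaxed molecules of the two sides at B3LYP-D3(BJ)/def2-SVP in the gas phase that comes to 47.3 kcal/mol. Beside it stands a reaction energy in electronic energy between the separate, relaxed molecules of the two sides at B3LYP-D3(BJ)/def2-TZVP//B3LYP-D3(BJ)/def2-SVP in the gas phase that comes to 39.0 kcal/mol. The third entry is a reaction energy in electronic energy between the separate, relaxed molecules of the two sides at PBE0-D3(BJ)/def2-SVP//B3LYP-D3(BJ)/def2-SVP in the gas phase that comes to 56.5 kcal/mol. Then come a reaction energy in electronic energy between the separate, relaxed molecules of the two sides at M06-2X/6-31G(d)//B3LYP-D3(BJ)/def2-SVP in the gas phase that comes to 43.2 kcal/mol and a reaction energy in electronic energy between the separate, relaxed molecules of the two sides at M06-2X/6-311+G(d,p)//B3LYP-D3(BJ)/def2-SVP in the gas phase that comes to 38.3 kcal/mol. The series closes with a reaction energy in electronic energy between the separate, relaxed molecules of the two sides at ωB97X-D/6-311+G(d,p)//B3LYP-D3(BJ)/def2-SVP in the gas phase that comes to 42.2 kcal/mol.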